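What the forecaster could see: the structures, the bonds that change, the level and the medium. What it could not see: any number of the calculation. The step as drawn: `C[N:4]1[CH:10]=[C:5](C(=O)C(F)(F)F)[C:8](=[O:9])[C:6]1=[O:1]>>C/[N:4]=[CH:10]/[C:5](C(=O)C(F)(F)F)=[C:8]=[O:9].[C-:6]#[O+:1]`. The step drawn here, read from left to right, is a loss of carbon monoxide from a pyrrole-2,3-dione to an imidoylketene.

Reading the drawing first. The drawn ring has five members. C6 carries O1 and is bonded to N4 and C8. C8 carries O9, C5 bears the trifluoroacetyl group, and N4 bears the methyl group. N4-C6 and C6-C8 break, so C6 leaves with O1 as carbon monoxide. On the remaining chain N4-C10 rises to a double bond, C5-C10 drops to a single bond and C8-C5 rises to a double bond.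

The forecaster reasoned that the barrier would come from stretching two ring bonds, set against the gain of the carbon monoxide triple bond and the conjugated chain. It thought that the trifluoroacetyl group and the methyl group would both mildly ease the release, and that the barrier should come down a little for it. The two breaking bonds were expected to behave differently. The forecaster argued that N4-C6 is an amide-type bond with lone-pair donation from nitrogen into the C6 carbonyl, and that it should resist stretching. It judged that C6-C8 joins two electron-poor carbonyl carbons and would be weak from the outset. At the transition state C6-C8 was expected to be stretched well past a bond length, while N4-C6 was expected to have only begun to loosen. The forecaster concluded that one bond largely broken and the other partly broken would put the transition state in the middle of the path.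

Now the calculation, and a convention for everything below: the level is ωB97M-V/def2-TZVP//B3LYP-D3(BJ)/def2-SVP in the gas phase, the energies are given in enthalpy and a barrier is counted from the minimum at the reactant end of the path, unless something else is named. The path runs in one stage. Overall the step comes with a reaction energy that comes to 20.9 kcal/mol between the minima at the two ends of the path, in enthalpy at ωB97M-V/def2-TZVP//B3LYP-D3(BJ)/def2-SVP in the gas phase. The climb itself comes out as a barrier of 34.8 kcal/mol above the minimum at the reactant end of the path, in enthalpy at ωB97M-V/def2-TZVP//B3LYP-D3(BJ)/def2-SVP in the gas phase. The blind forecast of 33.0 kcal/mol for the barrier in enthalpy above the minimum at the reactant end of the path at ωB97M-V/def2-TZVP//B3LYP-D3(BJ)/def2-SVP in the gas phase came out 1.8 kcal/mol too low, which counts as a hit.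

Next, the lengths of the two breaking bonds. The optimised ring starts with N4-C6 at 1.41 Å at the reactant end of the path, and the saddle point has N4-C6 at 2.18 Å at the transition state. The forecast of 1.75 Å for N4-C6 came out 0.43 Å too short. On the carbon-carbon side the computed structures have C6-C8 at 1.57 Å at the reactant end of the path and C6-C8 at 2.30 Å at the transition state. The forecast of 2.10 Å for C6-C8 came out 0.20 Å too short.

A note on terms, for my later self: by bond order is meant the Wiberg bond order in the IAO basis, by charge the IAO charge, at B3LYP-D3(BJ)/def2-SVP. The rest of the skeleton shows a bond order of 1.82 for N4-C10 at the transition state, a bond order of 1.41 for C8-C5 and a bond order of 1.09 for C5-C10. The two carbon-oxygen bonds come with a bond order of 2.38 for C6-O1 and a bond order of 2.06 for C8-O9. Charges come next, with 0.38 e on C6 at the reactant end of the path and 0.19 e on C6 at the transition state. Beside them stand 0.31 e on C8 at the reactant end of the path and 0.46 e on C8 at the transition state. The nitrogen shows -0.13 e on N4 at the reactant end of the path and -0.21 e on N4 at the transition state.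

How far have the two breaking bonds come? The bond order of N4-C6 at the transition state, 0.25, and that of C6-C8, 0.23, are about the same. N4-C6 has made 78% of its change in bond order at the transition state, and C6-C8 has made 74% of its change in bond order. The two breaking bonds have made 76% of their change in bond order on average. The blind forecast that the transition state would be central does not hold: the transition state is late.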